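Question: for the step `O=CC[C:4]#[C:9][CH2:1][OH:7]>>O=CC[C:4](=[C:9]=[CH2:1])[OH:7]`, how high is the barrier, how long are the two changing bonds to oxygen at the saddle point, and where between reactant and product does the saddle point stand?

The forecaster thought at once of a hydroxyl group that shifts from one carbon to another within a single molecule. The forecaster pictured the oxygen bridging both carbons at the transition state, in an arrangement of four centres. It reasoned that the lone pairs on oxygen and the pi orbitals of the alkyne would interact poorly in such an arrangement. The forecaster argued that a migration of this kind would be orbitally disfavoured and would demand a distortion of the carbon skeleton, so the barrier should be very high. The forecaster judged that the side chain with the aldehyde would give little electronic help. On the geometry, the forecaster reasoned that the bridge would be nearly symmetric, so both bonds to oxygen should be strongly stretched. It expected the forming bond to be a little shorter than the breaking one. From that near symmetry the forecaster concluded that the transition state should be central.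

Now the structures as drawn. The reactant is `O=CC[C:4]#[C:9][CH2:1][OH:7]`, and the product is `O=CC[C:4](=[C:9]=[CH2:1])[OH:7]`. In the reactant O7 is bonded to the methylene carbon C1, which is bonded to the alkyne carbon C9; C9 is joined by a triple bond to C4, and C4 bears the chain that carries the aldehyde group. Between reactant and product O7-C4 forms and O7-C1 breaks. C9-C4 drops to a double bond, and C1-C9 rises to a double bond. In the product C9 is the middle carbon of an allene, C1 is its methylene end, and the hydroxyl group stands on C4. No bond to hydrogen changes. The reacting atoms O7, C1, C9 and C4 form a ring of four atoms at the transition state.

Bond orders (Wiberg, IAO basis) and IAO charges are ours, at B3LYP-D3(BJ)/def2-SVP on the geometries of the data set of Grambow, Pattanaik and Green, as is any energy named at that level. The saddle point and the energies at ωB97X-D3/def2-TZVP are that set's own: electronic energies in the gas phase, each side as the set optimised it. The set checked that the motion of the imaginary mode fits the bonds that change, and it reports no path followed down from the saddle point.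

The geometry comes before the energies. For the breaking bond the calculation gives an O7-C1 distance of 1.41 Å in the reactant, and for the forming bond it gives an O7-C4 distance of 1.37 Å in the product. Between these two pictures stands the saddle point, where the calculation finds that O7-C1 at the transition state, 1.74 Å, is longer than O7-C4, 1.61 Å. The bond orders describe the same picture: the calculation gives an O7-C4 bond order of 0.67 at the transition state and an O7-C1 bond order of 0.57. The two carbon-carbon bonds of the ring show a C9-C4 bond order of 1.94 and a C1-C9 bond order of 1.25. On how much of its change each bond to oxygen shows: O7-C4 stands at 64% of its change in bond order, and O7-C1 stands at 43% of its change in bond order. On average the two forming and breaking bonds stand at 53% of their change in bond order. The calculation also gives a synchronicity of 0.80 at the transition state.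

The charges tell how the migrating oxygen and its two carbon partners look. In the reactant the calculation puts -0.52 e on O7 in the reactant, -0.06 e on C4 and -0.05 e on C1. At the saddle point it puts -0.44 e on O7 at the transition state, 0.10 e on C4 and -0.01 e on C1.

Then the energies. For the forward step the calculation gives a barrier above the reactant that comes to 69.0 kcal/mol. Between the two sides it gives a -4.9 kcal/mol reaction energy. For the way back it gives a reverse barrier above the product that comes to 73.9 kcal/mol.

The verdicts, item by item. On the forming bond: the blind forecast of 1.98 Å for O7-C4 at the transition state came out 0.37 Å too long. On the breaking bond: the forecast of 2.05 Å for O7-C1 came out 0.31 Å too long. On the position of the saddle point: the blind forecast that the transition state would be central holds: the saddle point is central. On the barrier: the blind forecast of 60.0 kcal/mol for the barrier came out 9.0 kcal/mol too low.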